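Read from the drawn structures, the diene `[CH2:2]=[CH:4][C:6](=[CH2:1])F` carries a fluorine atom on C6, one of its two inner carbons, while the other inner carbon, C4, bears only hydrogen. Both of its ends, C1 and C2, are plain methylene groups. The partner is the aldehyde `[O:3]=[CH:8]C1CC1`, in which the carbonyl carbon C8 is attached directly to a cyclopropyl ring and the oxygen O3 has no substituent. The labelled equation is `F[C:6]([CH:4]=[CH2:2])=[CH2:1].C1CC1[CH:8]=[O:3]>>F[C:6]1=[CH:4][CH2:2][C@H:8](C2CC2)[O:3][CH2:1]1`.

The product `F[C:6]1=[CH:4][CH2:2][C@H:8](C2CC2)[O:3][CH2:1]1` fixes the bookkeeping. C2-C8 forms and C1-O3 forms, so the fluorinated end of the diene is joined to oxygen and the other end to the carbon that carries the cyclopropyl group. C2-C4 drops to a single bond, as do C6-C1 and C8-O3, and C4-C6 rises to a double bond, which leaves the fluorine on an alkene carbon of the new heterocycle. The cyclopropyl ring is drawn unchanged on both sides. At the saddle point the reacting atoms form a ring of six atoms, and the arrangement located is the exo one.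

The saddle point and the minima on both sides of it were optimised at B3LYP-D3(BJ)/def2-SVP in the gas phase; the two further levels considered are single points on those geometries. Two questions remain open. By how much does the barrier differ when the energy is taken at each of the other levels? And how high is it at each of the three?

For what follows, energies are given in electronic energy at B3LYP-D3(BJ)/def2-SVP in the gas phase, unless something else is named, and a barrier is counted from the separated molecules. The shifts are taken before the absolute values. Set against B3LYP-D3(BJ)/def2-SVP, M06-2X/6-31G(d)//B3LYP-D3(BJ)/def2-SVP raises the barrier, counted from the separated molecules, by 2.3 kcal/mol, both in electronic energy in the gas phase. For the remaining level, set against B3LYP-D3(BJ)/def2-SVP, ωB97X-D/6-311+G(d,p)//B3LYP-D3(BJ)/def2-SVP raises the barrier, counted from the separated molecules, by 4.4 kcal/mol, both in electronic energy in the gas phase.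

The barriers themselves come in the same order of levels: on the geometries optimised at B3LYP-D3(BJ)/def2-SVP, the saddle point's and those of the minima on both sides, the barrier in electronic energy above the separated molecules in the gas phase comes to 28.6 kcal/mol at B3LYP-D3(BJ)/def2-SVP, 30.9 kcal/mol at M06-2X/6-31G(d) and 32.9 kcal/mol at ωB97X-D/6-311+G(d,p).

The reaction energy is a separate matter. At the geometry's own level the calculation finds a reaction energy in electronic energy between the separate, relaxed molecules of the two sides at B3LYP-D3(BJ)/def2-SVP in the gas phase that comes to -21.5 kcal/mol. The first set of single points yields a reaction energy in electronic energy between the separate, relaxed molecules of the two sides at M06-2X/6-31G(d)//B3LYP-D3(BJ)/def2-SVP in the gas phase that comes to -27.6 kcal/mol. The second set yields a reaction energy in electronic energy between the separate, relaxed molecules of the two sides at ωB97X-D/6-311+G(d,p)//B3LYP-D3(BJ)/def2-SVP in the gas phase that comes to -22.5 kcal/mol.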